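`COC(OC)c1cccc[c:3]1[O:9][C:2](C)=[S:7]>>COC(OC)c1cccc[c:3]1[S:7][C:2](C)=[O:9]`

`C[C:2](=[S:7])[O:9][c:3]1ccccc1Oc1ccccc1>>C[C:2]([S:7][c:3]1ccccc1Oc1ccccc1)=[O:9]`

Each of the two reactions drawn here, read from left to right, is a 1,3 shift of an aryl group from oxygen to sulfur in O-aryl thiono compounds.

What stays the same in the dimethoxymethyl member and the phenoxy member is the working end of the molecule. Each starts from a benzene ring whose carbon C3 carries the oxygen O9. O9 is joined to C2, the carbon of a thioacetyl group, and C2 holds a methyl group and a double bond to the sulfur S7. In both reactions the new bond C3-S7 forms and C3-O9 breaks, which puts the ring on sulfur. C2 keeps its methyl group and stays bonded to O9 and S7: O9-C2 rises to a double bond and C2-S7 drops to a single bond.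

One group is changed, and it sits on the ring carbon right next to C3. In the dimethoxymethyl member, that ring carbon carries a carbon bearing one hydrogen and two methoxy groups. In the phenoxy member, it carries an oxygen that links to an unsubstituted benzene ring. Either way, the group stands on an atom that forms and breaks no bond in the reaction, and the other four ring positions hold hydrogens. The products are thioesters: the ring sits on S7, and C2 is an acetyl carbon with its double bond to O9.

A gap is called only where it is larger than 1.0 kcal/mol; either member's barrier starts from the reactant at its lowest located minimum; each structure is the one optimised at B3LYP-D3(BJ)/def2-SVP, whatever the level of its energy; electronic energy and the gas phase apply to every barrier here.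

At B3LYP-D3(BJ)/def2-SVP, the dimethoxymethyl member has a barrier of 40.4 kcal/mol and the phenoxy member one of 41.9 kcal/mol; between the two lies a gap of 1.5 kcal/mol, the dimethoxymethyl member being the lower.

The dimethoxymethyl member's barrier stands at 38.6 kcal/mol and the phenoxy member's at 40.1 kcal/mol at B3LYP-D3(BJ)/def2-TZVP; between the two lies a gap of 1.5 kcal/mol, the dimethoxymethyl member being the lower.

Between B3LYP-D3(BJ)/def2-SVP and B3LYP-D3(BJ)/def2-TZVP the two barriers move by -1.8 kcal/mol (the dimethoxymethyl member) and -1.8 kcal/mol (the phenoxy member): taken as the phenoxy member's barrier less the dimethoxymethyl member's, the gap is +1.5 kcal/mol before the change and after, the same to the tenth.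

Taking the counted pairs of the class together, 160 pairs of 145 reactions, a barrier's move has a median size of 2.2 kcal/mol, a gap's move one of 0.1 kcal/mol, and eight of ten gaps move by no more than 0.3 kcal/mol; of the 41 pairs with a called gap at B3LYP-D3(BJ)/def2-SVP the order is the same at B3LYP-D3(BJ)/def2-TZVP for 37, the other way round for none and too close to call for 4; this pair is one of those counted.

As for a further pair of this class, the gap at B3LYP-D3(BJ)/def2-TZVP is estimated as the gap at B3LYP-D3(BJ)/def2-SVP, plus or minus 0.3 kcal/mol in eight cases of ten; a single barrier is another matter: its median move, 2.2 kcal/mol, is at least twice the gap's, 0.1 kcal/mol; these numbers are on the change of level alone, not on how true either level is.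

With 0.0 kcal/mol, the move of this pair's gap lies within the allowance of 0.3 kcal/mol; and the order stands: the lower barrier is the dimethoxymethyl member's at B3LYP-D3(BJ)/def2-SVP and at B3LYP-D3(BJ)/def2-TZVP.

How often such an estimate holds was counted on some computed cases of the class; for further cases it may hold less often.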